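Study note to self: start with the groups at the reacting atoms, straight off the drawing: `CC(=O)[C:2](C)=[N+:3]=[N-:8].CN(C)C(=O)[C:7]#[N:9]>>CC(=O)[C@:2]1(C)[N:3]=[N:8][N:9]=[C:7]1C(=O)N(C)C`. As drawn, from left to right, this step is a 1,3-dipolar cycloaddition of a diazo compound to a nitrile.

The diazo carbon C2 carries two groups, a methyl group and an acetyl group, and the ketone carbonyl of the acetyl group stands directly next to this reacting atom. Beyond C2 comes N3, the central nitrogen with the formal plus charge, and then N8, the terminal nitrogen with the formal minus charge. The partner is a nitrile. Its carbon C7 carries one group, the carbonyl of a dimethylamide, and its nitrogen N9 is the end of the molecule. Neither C2 nor C7 bears a hydrogen.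

Now the bonds. Two bonds form: C2-C7 joins the diazo carbon to the nitrile carbon, and N8-N9 joins the terminal nitrogen of the diazo compound to the nitrile nitrogen. No bond breaks outright. C2-N3, a double bond in the diazo compound, drops to a single bond. C7-N9, a triple bond in the nitrile, ends as a double bond. At the saddle point the reacting atoms C2, N3, N8, N9 and C7 form a ring of five atoms.

New in the product is a five-membered ring of three nitrogens and two carbons, with no formal charges left. C2 is now a saturated ring carbon bearing the methyl group, the acetyl group, N3 and C7, and it is drawn as a stereocentre. C7 bears the dimethylamide carbonyl, C2 and a double bond to N9. Both carbonyl groups stand outside the ring, and neither takes part in the bonds that change.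

The geometries come from B3LYP-D3(BJ)/def2-SVP; the barriers, electronic energies in the gas phase, count from the separated molecules. This step's barrier reads 24.7 kcal/mol at B3LYP/def2-SVP and 14.7 kcal/mol at B3LYP-D3(BJ)/def2-SVP, a move by -10.0 kcal/mol. Eight of ten of the 47 steps of its class computed alike show a move between -8.7 kcal/mol and -5.2 kcal/mol, with a median of -6.6 kcal/mol: this step lies under the lower end of that span. The barrier at B3LYP/def2-SVP with the class's median added came within 2.1 kcal/mol of the barrier at B3LYP-D3(BJ)/def2-SVP in eight of ten or more of these steps: allow for as much on a next step of the class. On this step itself 24.7 kcal/mol with the median added gives 18.1 kcal/mol, 3.4 kcal/mol from the 14.7 kcal/mol at B3LYP-D3(BJ)/def2-SVP: outside that allowance; with nothing added the two barriers lie 10.0 kcal/mol apart; this step is itself among the 47 steps counted.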